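`C[C:8](=[O:10])[CH:2]=[C:9]=[O:7].FC(F)(F)[C:6]#[CH:3]>>C[c:8]1[o:10][c:6](C(F)(F)F)[cH:3][c:9](=[O:7])[cH:2]1`

`C[C:8](=[O:10])[CH:2]=[C:9]=[O:7].CS[C:6]#[CH:3]>>CS[c:6]1[o:10][c:8](C)[cH:2][c:9](=[O:7])[cH:3]1`

As drawn, from left to right, either reaction is a [4+2] cycloaddition of an alpha-oxoketene with an alkyne to a 4H-pyran-4-one.

Common to the trifluoromethyl member and the methylthio member is the alpha-oxoketene: C8 carries a methyl group and the carbonyl oxygen O10, and C2, which bears one hydrogen, links C8 to the ketene carbon C9, itself double-bonded to O7. The partner in each member is a terminal alkyne, with its triple bond C6-C3 and a hydrogen on C3. In both members two bonds form, O10-C6 and C9-C3, and none breaks. Drawn bonds also change within the skeleton: C8-C2 rises to a double bond, O10-C8 drops to a single bond, C2-C9 drops to a single bond, and the triple bond C6-C3 becomes a double bond. The one group that differs is the group on C6: a trifluoromethyl group in the trifluoromethyl member, and a methylthio group, attached through its sulfur, in the methylthio member. That group therefore sits directly on a reacting atom, one that gains a bond. Each product is a six-membered ring holding one oxygen atom, with a carbonyl group opposite that oxygen. In the drawn ring, O10 lies between C8 and C6, and C9 keeps O7 as its carbonyl oxygen.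

The zero of both barriers is the separated molecules; two barriers that lie 1.0 kcal/mol or less apart count as too close to call; the geometries come from the gas phase for both media; the kind of energy and the level stay the same throughout: electronic energy, at B3LYP-D3(BJ)/def2-SVP. The trifluoromethyl member comes to a barrier of 14.7 kcal/mol in the gas phase, the methylthio member to one of 5.4 kcal/mol; the methylthio member's is the lower by 9.3 kcal/mol. The barriers in a conductor-like polarizable continuum model of toluene are 16.2 kcal/mol for the trifluoromethyl member and 6.9 kcal/mol for the methylthio member; between the two lies a gap of 9.3 kcal/mol, the methylthio member being the lower. Set against the gas phase, the conductor-like model of toluene moves the trifluoromethyl member's barrier by +1.5 kcal/mol and the methylthio member's by +1.5 kcal/mol: taken as the methylthio member's barrier less the trifluoromethyl member's, the gap is -9.3 kcal/mol before the change and after, the same to the tenth. Taking the counted pairs of the class together, 299 pairs of 216 reactions, the median size of a barrier's move is 1.4 kcal/mol, that of a gap's move 0.2 kcal/mol; 0.4 kcal/mol or less is the move of eight gaps in ten; where the gap is called in the gas phase, in 196 pairs, the order holds in the conductor-like model of toluene in 181, turns in none and is too close to call in 15; this pair is among those counted. Turning to a further pair of the class, the gap in the conductor-like model of toluene is estimated as the gap in the gas phase, plus or minus 0.4 kcal/mol in eight cases of ten; a single barrier is another matter: its median move, 1.4 kcal/mol, is at least twice the gap's, 0.2 kcal/mol; these numbers are on the change of medium alone, not on how true the continuum model is. The gap of this pair moves by 0.0 kcal/mol, which lies within the 0.4 kcal/mol that covers eight cases of ten; and the order stands: the lower barrier is the methylthio member's in the gas phase and in the conductor-like model of toluene.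

How often such an estimate holds was counted on some computed cases of the class; for further cases it may hold less often.

Outside that comparison, on the same geometries, the more reliable ωB97M-V/def2-TZVP gives gas-phase barriers of 22.7 kcal/mol for the trifluoromethyl member and 13.7 kcal/mol for the methylthio member.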